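How high is the barrier of the step `N[CH-:1]/[NH+:9]=[CH:2]\[C@H:7]1O[CH2:4]1>>N[CH:1]1[NH:9][CH:2]=[CH:7]O[CH2:4]1`, and where does it stand among the steps classed with it?

The steps classed with this one are steps that start from one molecule, taken from a public data set and computed anew; they share one pattern of bonds with it: a carbon-carbon bond forms, a carbon-carbon bond breaks, a carbon-carbon single bond becomes a double bond and a carbon-nitrogen double bond becomes a single bond. The class takes in which changing bonds share an atom and leaves out all else in a structure; in size the members go up to 9 non-hydrogen atoms.

The bond to be made is C1-C4 and the bond to be broken is C4-C7, and C7-C2 rises to a double bond. The reactant is an epoxide: a three-membered ring of C7, C4 and the oxygen, in which C4 is a methylene carbon and C7 bears one hydrogen and a side chain. That chain starts at C2, which bears one hydrogen and is doubly bonded to N9. N9 carries one hydrogen and a formal positive charge. Next to it stands C1, with a formal negative charge, one hydrogen and an amino group, and the molecule as a whole is neutral. The double bond at N9 is drawn with C1 and C7 on the same side. The product has a six-membered ring of C1, N9, C2, C7, the oxygen and C4. C1 is now uncharged and carries the amino group, one hydrogen, N9 and C4. N9 is an uncharged ring amine nitrogen with one hydrogen, and C2 and C7 are the two alkene carbons of the ring, with C7 bonded to the oxygen.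

Geometries from B3LYP-D3(BJ)/def2-SVP; on them electronic energies in the gas phase, barriers from the minimum at the reactant end of the path. 30.3 kcal/mol at M06-2X/def2-TZVP, 29.3 kcal/mol at ωB97M-V/def2-TZVP: this step's barrier moves by -1.0 kcal/mol between the two. Eight of ten of the 38 steps of its class computed alike show a move between -2.1 kcal/mol and -0.3 kcal/mol, with a median of -1.1 kcal/mol: this step lies inside that span. The barrier at ωB97M-V/def2-TZVP of a next step computed alike is estimated by its barrier at M06-2X/def2-TZVP with the class's median added, give or take 1.0 kcal/mol: of the steps counted, eight of ten or more bear that out. Taken as it is, this step's barrier at M06-2X/def2-TZVP misses the one at ωB97M-V/def2-TZVP by 1.0 kcal/mol; the class's median added gives a sum of 29.2 kcal/mol, 0.1 kcal/mol away: within the allowance. This step is one of the 38 steps counted.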